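`C[C:7]#[C:2]C.C1CC1O[BH:1]OC1CC1`

Let us start with what sits on the reacting atoms. C7 and C2 are the two carbons of the triple bond, and each carries one methyl group. B1 is the boron, and it carries H1 and two oxygen atoms. Each of those oxygen atoms leads on to a three-membered carbon ring. We write the step on the board as `C[C:7]#[C:2]C.C1CC1O[BH:1]OC1CC1>>C/[C:7](=[CH:2]\C)[B:1](OC1CC1)OC1CC1`.

The step drawn here, read from left to right, is a hydroboration of an alkyne by a free monomeric borane, boron and hydrogen adding to one side over four centres.

Two bonds form, C7-B1 and C2-H1, and one breaks, B1-H1. In the drawing on the right, B1 sits on C7 and the former H1 sits on C2, with a double bond between those two carbons.

What would one expect from the structures alone? The forecaster reasoned that the oxygen lone pairs would donate into the empty orbital on B1 and make the boron a weaker electrophile. The forecaster thought that the alkyne would have to distort before the bond to C7 could develop. That should push the barrier up. The forecaster expected C7-B1 to change before B1-H1, with the hydride transfer finishing past the saddle point. The forecaster judged the transition state to be central, roughly midway between the two ends of the path. It pictured a single transition state with no intermediate, a path in one stage.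

A word on how we count, then, before any number comes up. The level is B3LYP-D3(BJ)/def2-SVP in the gas phase and the energies are given in electronic energy, unless something else is named; a barrier is counted from the complex of the two partners. The charges are IAO charges and the bond orders are of Wiberg's kind, in the IAO basis.

Where does the transition state lie on the way? The transition state comes at 39% of the stretch of the path in which the bonds change. Let us read C7-B1, C2-H1 and B1-H1 at that point. At 39% of the stretch of the path in which the bonds change the electronic energy at B3LYP-D3(BJ)/def2-SVP in the gas phase is 34.0 kcal/mol above the complex of the two partners, with C7-B1 at 1.72 Å (bond order 0.59), C2-H1 at 1.69 Å (0.19), B1-H1 at 1.27 Å (0.67).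

The climb to this saddle point comes out as a 34.7 kcal/mol barrier in electronic energy above the complex of the two partners at ωB97M-V/def2-TZVP//B3LYP-D3(BJ)/def2-SVP in the gas phase, and beside it stands a 34.0 kcal/mol barrier in electronic energy above the complex of the two partners at B3LYP-D3(BJ)/def2-SVP in the gas phase. The blind forecast of 22.0 kcal/mol for the barrier in electronic energy above the complex of the two partners at B3LYP-D3(BJ)/def2-SVP in the gas phase came out 12.0 kcal/mol too low.

On the place of the saddle point, the blind forecast that the transition state would be central does not hold: the three forming and breaking bonds have made 36% of their change in bond order at the transition state, on average: by that measure (under 40% early, over 60% late) it is early; where it lies on the way, in per cent of the stretch, is another measure.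

Do the bonds change together or one after the other? The blind forecast that C7-B1 would change before B1-H1 along the path has the numbers leaning in its favour: they put C7-B1 ahead, though not by enough on every measure for a firm call. At the transition state, C7-B1 is further along than B1-H1, and at the transition state, C2-H1 is less advanced than C7-B1.

As for the profile, the blind forecast that the path would run in one stage holds: the path runs in one stage.

We walk on along the path and read C7-B1, C2-H1 and B1-H1 once more. At 99% of the stretch of the path in which the bonds change the electronic energy at B3LYP-D3(BJ)/def2-SVP in the gas phase is 6.1 kcal/mol below the complex of the two partners, with C7-B1 at 1.55 Å (bond order 0.92), C2-H1 at 1.11 Å (0.89), B1-H1 at 2.03 Å (0.04).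

At 99% of that stretch the path is not yet at its end: the energy there lies 28.6 kcal/mol above the minimum at the product end of the path. The step has a reaction energy of -34.7 kcal/mol in electronic energy between the minima at the two ends of the path at B3LYP-D3(BJ)/def2-SVP in the gas phase.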